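`O=[C:5]1[O:1][C@@H:3]2[CH:7]=[CH:11][C@@:9]1(C(F)(F)F)[C:10](C(F)(F)F)=[CH:4]2`

The drawing puts one trifluoromethyl group on C9, a second on its neighbour C10, and a hydrogen on C3. The step as drawn is `O=[C:5]1[O:1][C@@H:3]2[CH:7]=[CH:11][C@@:9]1(C(F)(F)F)[C:10](C(F)(F)F)=[CH:4]2>>O=[C:5]=[O:1].FC(F)(F)[c:9]1[cH:11][cH:7][cH:3][cH:4][c:10]1C(F)(F)F`.

The step drawn here, read from left to right, is a retro-Diels-Alder loss of carbon dioxide from the bicyclic adduct of a 2-pyrone and an alkyne.

What is the molecule on the left? It is `O=[C:5]1[O:1][C@@H:3]2[CH:7]=[CH:11][C@@:9]1(C(F)(F)F)[C:10](C(F)(F)F)=[CH:4]2`, a bridged bicycle with C3 and C9 as its bridgeheads. Three bridges of two atoms each link these bridgeheads: C5 with O1 forms the ester bridge, and C11-C7 and C10-C4 are the two carbon-carbon double bonds. C5 also carries the carbonyl oxygen.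

What stands on the right? There are two separate molecules. One is carbon dioxide, `O=[C:5]=[O:1]`, built from C5, O1 and the carbonyl oxygen. The other is `FC(F)(F)[c:9]1[cH:11][cH:7][cH:3][cH:4][c:10]1C(F)(F)F`, a benzene ring with its two trifluoromethyl groups on the adjacent ring carbons C9 and C10.

Which bonds are gone? Two bonds break: C9-C5 and C3-O1, the links that tie the ester bridge to the bridgeheads. Each bridgehead is bonded to four atoms on the left and to three on the right.

Which bonds are new? No pair of atoms that stands unbonded on the left is bonded on the right. The new bonding lies between neighbours. O1-C5 rises to a double bond in carbon dioxide. In the six-carbon ring, C9-C11, C9-C10, C7-C3 and C3-C4 gain double-bond character. C11-C7 and C10-C4, drawn double on the left, are bonds of the benzene ring on the right.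

Both levels are run on one set of geometries, from B3LYP-D3(BJ)/def2-SVP; electronic energies in the gas phase are used throughout; a reaction energy is the difference between the separate, relaxed molecules of the two sides.

The reaction energy of this step is -50.4 kcal/mol at B3LYP-D3(BJ)/def2-SVP, -57.2 kcal/mol at B3LYP-D3(BJ)/def2-TZVP; that is a shift of -6.8 kcal/mol.

In this class, with 367 steps counted, the shift has a median of -5.2 kcal/mol, eight of ten from -6.1 kcal/mol to -4.8 kcal/mol; among those counted, this step lies under that span.

Given a further step of the class, its reaction energy at B3LYP-D3(BJ)/def2-SVP less 5.2 kcal/mol stands for the one at B3LYP-D3(BJ)/def2-TZVP, usually to within 0.9 kcal/mol, that span's farthest reach from its median; the margin tells how well the one level can stand in for the other in this class, not how accurate either is.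

Applied to this step, the rule turns -50.4 kcal/mol into -55.6 kcal/mol (less 5.2 kcal/mol), against -57.2 kcal/mol at B3LYP-D3(BJ)/def2-TZVP; 1.6 kcal/mol apart, outside the margin.

How often such an estimate holds was counted on some computed cases of the class; for further cases it may hold less often.

This step's reaction energy is better taken from ωB97M-V/def2-TZVP, which on the same geometries gives -47.0 kcal/mol.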